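`Cc1cc2c(cc1C)[C:1](=[O:6])CS[C@H]2C(=O)Nc1cnccn1.[RuH:3]<-1<-2<-3<-4<-5<-6(<-[c]7(C)[cH]1[c]5([cH]2[c]3([cH]74)C)C)[O]CC[NH:4]6C`

A: The ring on the metal, the sulfur ring of the ketone and the amide with its pyrazine all come through this step untouched, and N4 stays on Ru3 throughout.

B: What changes, then?

A: The step is `Cc1cc2c(cc1C)[C:1](=[O:6])CS[C@H]2C(=O)Nc1cnccn1.[RuH:3]<-1<-2<-3<-4<-5<-6(<-[c]7(C)[cH]1[c]5([cH]2[c]3([cH]74)C)C)[O]CC[NH:4]6C>>Cc1cc2c(cc1C)[C@H:1]([OH:6])CS[C@H]2C(=O)Nc1cnccn1.[Ru:3]1<-2<-3<-4<-5<-6([O]CC[N:4]1C)<-[cH]1[c]2(C)[cH]3[c]4([cH]6[c]15C)C`. By the drawing, C1-H3 and O6-H4 form, and Ru3-H3 and N4-H4 break. The step is the reduction of a carbonyl group by a ruthenium hydride and the amine bound beside it.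

B: What sits on the metal?

A: At the start Ru3 bears mesitylene and an amino alkoxide. H3 sits on Ru3 as well, and H4 sits on N4, which also carries a methyl group. C1 is the ketone carbon, a member of the sulfur ring and joined to the dimethyl benzene ring, and O6 is its oxygen.

B: The neural network potential OrbMol v2 provided both energies and geometries. At the start and at the end the two molecules lie together as one complex. The earlier and later steps of the cycle were left out. The aromatic ring on C1 faces the ring ligand of Ru3, and the opposite arrangement was not computed.

A: The forecaster saw the structures, the type of step, the method and a remark on the start, but no number. The forecaster judged H3 strongly hydridic, as the amino alkoxide and the electron-rich mesitylene both pushed electron density onto Ru3. It reasoned that H4 was only modestly acidic, with a methyl group but nothing electron-withdrawing on the nitrogen. The forecaster expected a concerted but asynchronous step, with H3 moving first toward C1 while H4 stayed mostly on N4 and hydrogen-bonded to O6. It judged that donation from the dimethyl ring made C1 slightly less electrophilic and raised the barrier a little. It reasoned that the contact between that ring and the mesitylene paid back part of this cost. It also expected the sulfur ring to hold the ketone rigid, and the distant amide and pyrazine to act mainly on the starting complex. Counting from a bound minimum in the gas phase with no entropy penalty, it expected a small barrier and an early to middling saddle point, with C1-H3 still long and Ru3-H3 stretched only a little.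

B: Where do the two moving hydrogens stand?

A: At the saddle point C1-H3 comes to 1.21 Å. Ru3-H3 is 1.98 Å at the saddle point. At the saddle point N4-H4 comes to 1.12 Å. At the transition state O6-H4 measures 1.41 Å.

B: And the angles and the other bonds?

A: The angle Ru3-H3-C1 measures 153° at the saddle, and the angle N4-H4-O6 measures 172° in the transition state. O6-C1 is 1.33 Å at the saddle. At the transition state Ru3-N4 reads 2.11 Å.

B: How far along is the step there?

A: At the saddle point the hydride lies nearer to carbon than to the metal but still bridges both, and the proton is on the move. No bond lengths are given for the start and the end, as too few were checked.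

B: Is it a single step?

A: A stop on the way, at an ion pair in which only the hydride has moved, is not ruled out by this method, and it would mean a second saddle point.

B: And the energies?

A: OrbMol v2 imitates ωB97M-V/def2-TZVPD, and a small network trained at that level on like steps corrected the electronic energies. The electronic energies include no zero-point energy, while a hydrogen moves in this step. Gas-phase electronic energy is meant, counted from the starting form. The step has a 15.2 kcal/mol barrier. The start is one located arrangement of the partners, in one conformer, which need not be the lowest. The end lies at 0.2 kcal/mol against the start, which counts as level.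

B: How did the forecast fare?

A: The guess for the barrier, 8.0 kcal/mol, turned out 7.2 kcal/mol too low. On C1-H3 at the transition state the forecaster named 1.60 Å, which is 0.39 Å too long. The guess for Ru3-H3 at the transition state, 1.73 Å, proved 0.25 Å too short.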